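`c1cc([C@@H:2]([F:1])[CH2:8][SiH3:3])ccn1`

Which bonds have to be made and broken among the atoms F1, C2, C8 and Si3 in `c1cc([C@@H:2]([F:1])[CH2:8][SiH3:3])ccn1>>[F:1][SiH3:3].c1cc([CH:2]=[CH2:8])ccn1`?

As drawn, from left to right, this step is a four-centre beta-elimination of a 2-substituted ethylsilane.

What stands on the left? A single molecule, `[F:1][C@@H:2]([CH2:8][SiH3:3])c1ccncc1`. Its atoms F1, C2, C8 and Si3 are a chain of four, with F1 and Si3 at the two ends. Si3 is the silicon of a silyl group and bears three hydrogens. C8 is a methylene carbon between Si3 and C2. C2 is a stereocentre and carries F1. The molecule's one ring is a six-membered pyridine. That ring is attached at C2 through the ring carbon opposite the nitrogen.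

What stands on the right? Two molecules: fluorosilane, `F[SiH3]`, and vinylpyridine, `C=Cc1ccncc1`.

Which bonds differ between the two sides? Si3-F1 is the new bond, and it joins the two ends of the chain. Si3-C8 breaks. C2-F1 breaks. C8-C2 rises to a double bond.

What has become of the reacting atoms on the right? F1 is now the one heavy-atom neighbour of Si3, which keeps its three hydrogens. C8 is the methylene end of the vinyl group. C2 is the vinyl carbon on the ring, and its stereocentre is gone.

Both reaction energies are differences between the separate, relaxed molecules of the two sides, product side less reactant side; throughout this class one molecule becomes two; the geometries, the harmonic frequencies and the energies all come from one level, B3LYP-D3(BJ)/def2-SVP in the gas phase; 298.15 K, every species an ideal gas at 1 atm. The correction of this step is -13.0 kcal/mol: its reaction energy is -9.7 kcal/mol in electronic energy and -22.7 kcal/mol in free energy. -11.4 kcal/mol is the entropy term by itself: splitting one molecule into two trades vibration for translation and rotation; zero-point energy and thermal enthalpy make up the other -1.6 kcal/mol of the correction. Over all 8,144 computed steps in which one molecule becomes two, whatever their class, none larger than 24 non-hydrogen atoms, -15.1 kcal/mol is the median correction, and from -17.1 kcal/mol to -13.3 kcal/mol lie four in five; where no class is known, take 15.1 kcal/mol off the electronic reaction energy and keep a margin of 2.0 kcal/mol. The margin is too narrow for some kinds of splitting, though, which take off about 18 kcal/mol. Counting this class alone, 158 steps give a median correction of -13.3 kcal/mol, four in five between -14.4 kcal/mol and -12.7 kcal/mol; this step's own correction lies inside that range. To estimate the reaction energy in free energy of a further step of this class, take 13.3 kcal/mol off its electronic reaction energy and allow 1.1 kcal/mol, that range's farthest reach from its median; what the margin covers is the correction's spread, not the error of a reaction energy. Worked on this step, the rule by the count of molecules gives -24.8 kcal/mol; computed: -22.7 kcal/mol; 2.1 kcal/mol apart, outside the count's margin of 2.0 kcal/mol. The class's rule on this step: -9.7 kcal/mol less 13.3 kcal/mol gives -23.0 kcal/mol, 0.3 kcal/mol from the computed -22.7 kcal/mol, inside the class's margin of 1.1 kcal/mol; the nearer estimate is the class's.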